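What can be read off the drawings before any number is asked for? The aldehyde `C=[CH:5][CH:8]=[O:3]` carries a terminal methylene group on C5, and C5 also bears H5 and the formyl carbon C8, which is double-bonded to O3. The hydrazine `N[NH2:7]` offers N7, which bears H7 and a neighbouring amino group. In the product `C=[C:5]([CH2:8][OH:3])[NH:7]N` the methylene group still sits on C5, N7 is attached to C5, and C8 has become a carbinol carbon that carries the former H5 and a hydroxyl group made of O3 and the former H7.

Which bonds must change, then? C8-H5 forms, N7-C5 forms and O3-H7 forms. C5-H5 breaks and N7-H7 breaks. C8-O3 drops to a single bond. The reacting atoms form a ring of six atoms at the transition state.

What would one expect from that alone? The forecaster reasoned that the attack of nitrogen on C5 and the handing of H7 to oxygen were the driving events. It reasoned that these would leave C8 deficient, so that H5 would be pulled across only afterwards. The forecaster concluded that the nitrogen-carbon bond should change ahead of the new bond from C8 to H5. It expected a saddle point ruled by the heavy-atom motion and therefore a late one, with the path running in two stages through that one saddle point. The forecaster judged that a forced hydrogen migration joined to an addition at an unnatural site should be very costly.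

To test any of this, two conventions have to be fixed. On energies, what follows is electronic energy at B3LYP-D3(BJ)/def2-SVP in the gas phase wherever nothing else is named, with each barrier counted from the complex of the two partners. On bonding, by bond order is meant the Wiberg bond order in the IAO basis, by charge the IAO charge.

Where do the atoms stand at the reactant end of the path, and what is the energy there? In the calculation, 2% into the stretch of the path in which the bonds change, the electronic energy at B3LYP-D3(BJ)/def2-SVP in the gas phase stands at 47.2 kcal/mol above the complex of the two partners; C8-H5 is 1.75 Å long (bond order 0.07), N7-C5 is 2.48 Å long (0.03), O3-H7 is 2.07 Å long (0.03), C5-H5 is 1.14 Å long (0.80), N7-H7 is 1.02 Å long (0.89).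

The next thing to know is which hydrogen moves, and when. For H5, along the path C5-H5 and C8-H5 change together. In figures, C5-H5 is half changed at 22% of the stretch of the path in which the bonds change, and C8-H5 is half changed at 27% of that stretch. What of the nitrogen? The computed path says that N7-C5 is half changed at 47% of that stretch. As to the sequence, the blind forecast that N7-C5 would change before C8-H5 along the path does not hold: along the path C8-H5 changes before N7-C5.

Where on this stretch is the top? The answer is that the transition state lies at 28% of the stretch of the path in which the bonds change. The blind forecast that the transition state would be late does not hold: judged by how far the bond changes have come, the transition state is early.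

What remains to be settled beyond the top is the fate of H7, so the place to look is the pair of bonds that H7 shares with N7 and O3. Here along the path N7-H7 and O3-H7 change together, and along the path N7-H7 lags behind C8-H5. A point close to that hand-over shows the whole ring: 74% into the stretch of the path in which the bonds change, the electronic energy at B3LYP-D3(BJ)/def2-SVP in the gas phase stands at 30.0 kcal/mol above the complex of the two partners; C8-H5 is 1.11 Å long (bond order 0.92), N7-C5 is 1.66 Å long (0.89), O3-H7 is 1.26 Å long (0.51), C5-H5 is 2.14 Å long (0.00), N7-H7 is 1.33 Å long (0.39). On the number of stages, the blind forecast that the path would run in two stages does not hold: the path has a single stage.

How high is the top? The path's own level yields a barrier in electronic energy above the complex of the two partners at B3LYP-D3(BJ)/def2-SVP in the gas phase that comes to 77.9 kcal/mol. Does a second functional with a bigger basis say something else? The single-point energy gives a barrier in electronic energy above the complex of the two partners at ωB97M-V/def2-TZVP//B3LYP-D3(BJ)/def2-SVP in the gas phase that comes to 78.1 kcal/mol. Concerning the height, the blind forecast of 56.0 kcal/mol for the barrier in electronic energy above the complex of the two partners at B3LYP-D3(BJ)/def2-SVP in the gas phase was 21.9 kcal/mol too low.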